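`FC(F)[C@H:9]1[CH:4]=[CH:2][O:8]1>>FC(F)/[CH:9]=[CH:4]/[CH:2]=[O:8]`

`C[Si](C)(C)[C@H:9]1[CH:4]=[CH:2][O:8]1>>C[Si](C)(C)/[CH:9]=[CH:4]/[CH:2]=[O:8]`

The two reactions shown share their class: either one, taken from left to right as drawn, is a four-electron ring opening of a 2H-oxete.

The difluoromethyl member and the trimethylsilyl member share one core: on the left-hand side a four-membered ring of one oxygen and three carbons, on the right-hand side an open chain ending in an aldehyde. In the ring, O8 is bonded to C2 and C9, C2 carries a double bond to C4, and C4 is bonded to C9. O8-C9 breaks, which leaves no ring. C2-C4 drops to a single bond. O8-C2 rises to a double bond, the carbonyl of the aldehyde, and C4-C9 rises to a double bond. The one changed group sits on C9: a carbon bearing two fluorines in the difluoromethyl member, a silicon bearing three methyl groups in the trimethylsilyl member. On the left-hand side it stands directly on the ring carbon that holds O8. On the right-hand side it stands on C9 still, at the end of the chain opposite O8, directly on an atom whose bonds change.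

The four reaction energies are electronic energies, computed for the gas phase; either member's reaction energy is a difference between the reactant and the product, each at its lowest located minimum: right-hand side less left-hand side; a difference of 1.0 kcal/mol or less is too close to call; above that, the lower reaction energy is the more negative or less positive one; the structures of reactants and products were optimised once, at B3LYP-D3(BJ)/def2-SVP, and both levels use them.

At B3LYP/def2-SVP, -27.1 kcal/mol is computed as the reaction energy of the difluoromethyl member, -31.1 kcal/mol as that of the trimethylsilyl member: a difference of 4.0 kcal/mol, and the trimethylsilyl member lies lower.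

For the reaction energy at B3LYP-D3(BJ)/def2-SVP the calculation returns -27.0 kcal/mol for the difluoromethyl member and -30.5 kcal/mol for the trimethylsilyl member: the trimethylsilyl member is lower in reaction energy by 3.5 kcal/mol.

The difference, the trimethylsilyl member's reaction energy less the difluoromethyl member's, is itself a reaction energy: that of a formal exchange, the trimethylsilyl member's reaction run forwards and the difluoromethyl member's run backwards.

The step from B3LYP/def2-SVP to B3LYP-D3(BJ)/def2-SVP changes the reaction energy of the difluoromethyl member by +0.1 kcal/mol and that of the trimethylsilyl member by +0.6 kcal/mol; the difference was -4.0 kcal/mol and becomes -3.5 kcal/mol: a change of 0.5 kcal/mol.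

In this class, where 368 pairs of 264 reactions are counted, by size, reaction energies shift by 0.6 kcal/mol in the median and differences change by 0.3 kcal/mol; eight in ten differences change by no more than 0.6 kcal/mol; a lower member is named at B3LYP/def2-SVP in 310 pairs; at B3LYP-D3(BJ)/def2-SVP that member stays lower in 297, gives way in none, and the call is too close in 13; this pair is part of that count.

If a further pair from the class is to be judged, the difference at B3LYP-D3(BJ)/def2-SVP can be put equal to the one at B3LYP/def2-SVP, a rule that is off by 0.6 kcal/mol or less eight times out of ten; the lower member stays the lower in 297 of 310 pairs that can be ranked; one reaction energy alone shifts by 0.6 kcal/mol in the median, at least double the 0.3 kcal/mol of a difference; the counts compare one setting with the other and give no verdict on either level.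

The rule, applied to this pair, misses by 0.5 kcal/mol, within the 0.6 kcal/mol allowed; and the trimethylsilyl member keeps the lower reaction energy from B3LYP/def2-SVP to B3LYP-D3(BJ)/def2-SVP.

How often such an estimate holds was counted on some computed cases of the class; for further cases it may hold less often.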